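Which bonds have to be made and broken in `C[N+:8](C)([C@@H:2](c1ccccc1F)[CH:3]=[CH2:9])[O-:4]>>C[N:8](C)[O:4][CH2:9]/[CH:3]=[CH:2]/c1ccccc1F`, and what stands at the reacting atoms on each side? As drawn, from left to right, this step is a [2,3]-Meisenheimer rearrangement of an allylic amine oxide. The bond C9-O4 has to be made and the bond C2-N8 has to be broken. On the left stands a neutral amine oxide: N8 bears two methyl groups, the oxygen O4 and the carbon C2, with a formal positive charge on N8 and a formal negative charge on O4. C2 is a stereocentre as drawn; beside N8 it carries one hydrogen, a phenyl ring with a fluorine ortho to C2, and the vinyl group made up of C3 and C9, with C9 as its methylene end. On the right stands an uncharged molecule, an allyl ether of a dimethylated hydroxylamine, in which O4 links N8 to the methylene carbon C9. Neither N8 nor O4 carries a formal charge there. C9-C3 drops to a single bond and C3-C2 rises to a double bond. That double bond is drawn trans, with C9 and the fluorinated ring on opposite sides of it, and C2 is no longer a stereocentre. In this class one molecule becomes another; geometries, harmonic frequencies and energies are all computed at B3LYP-D3(BJ)/def2-SVP in the gas phase; both reaction energies are differences between the reactant and the product, each at its lowest located minimum, product side less reactant side. A correction of -0.1 kcal/mol leads from this step's reaction energy of -17.6 kcal/mol in electronic energy to -17.7 kcal/mol with zero-point energy. Every vibration keeps some energy even at absolute zero, its zero-point energy; as many molecules leave as entered, and what changes is how stiff the vibrations are. Across all classes, over 14,077 computed steps in which one molecule becomes another (none larger than 26 non-hydrogen atoms), the correction has a median of 0.0 kcal/mol, and four in five lie between -0.9 kcal/mol and +1.8 kcal/mol; for a step whose class is not counted, that gives: the electronic reaction energy as it stands, margin 1.8 kcal/mol. In this one class 33 steps are counted: median correction -0.7 kcal/mol, four fifths of them between -1.0 kcal/mol and -0.1 kcal/mol; this step's own correction lies at the upper end of that range. The finer rule puts the reaction energy with zero-point energy of a further step of the class at its electronic reaction energy less 0.7 kcal/mol, margin 0.6 kcal/mol, as far as that range reaches from the median; neither margin says how accurate a reaction energy is at this level: each measures the spread of the correction. This step by the coarser rule: -17.6 kcal/mol unchanged, against -17.7 kcal/mol from the calculation, a gap of 0.1 kcal/mol, inside that rule's margin of 1.8 kcal/mol. The class's rule on this step: -17.6 kcal/mol less 0.7 kcal/mol gives -18.3 kcal/mol, 0.6 kcal/mol from the computed -17.7 kcal/mol, inside the class's margin of 0.6 kcal/mol; the nearer estimate is the coarser one.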